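`C[c:7]1[n:3][n:6][cH:1][n:9][n:5]1.COC(=O)[C:11]#[C:2]C(F)(F)F`

Start with the bonds that have to be made: C7-C2 forms and C1-C11 forms, in `C[c:7]1[n:3][n:6][cH:1][n:9][n:5]1.COC(=O)[C:11]#[C:2]C(F)(F)F>>COC(=O)[C:11]1=[C:2](C(F)(F)F)[C@@:7]2(C)[N:3]=[N:6][C@@H:1]1[N:9]=[N:5]2`. As drawn, from left to right, this step is a Diels-Alder reaction of an azine with an alkyne.

What are you looking at on the left? The first molecule is a six-membered ring of four nitrogens and two carbons; walk round it and you meet C7, N3, N6, C1, N9 and N5. The second is an alkyne, with C2 and C11 joined by the triple bond.

What sits at the four reacting atoms? C7 carries a methyl group and C1 a hydrogen, while C2 carries a trifluoromethyl group and C11 a methyl ester group. Which end meets which? The ring carbon with the methyl group meets the alkyne carbon with the trifluoromethyl group, and the ring carbon with the hydrogen meets the alkyne carbon with the ester.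

And which bonds are gone? Look closely and you will find that every pair of atoms bonded on the left is still bonded on the right; what changes is the order. C2-C11 drops to a double bond. C7-N3 drops to a single bond, C7-N5 drops to a single bond, N6-C1 drops to a single bond and N9-C1 drops to a single bond. N3-N6 rises to a double bond, and N5-N9 rises to a double bond.

What do you have on the right? One molecule, a bicycle with C7 and C1 as its bridgeheads, both stereocentres as drawn, and three bridges of two atoms each between them: N3 and N6, N5 and N9, C2 and C11.

In this class two molecules become one; geometries, harmonic frequencies and energies are all computed at B3LYP-D3(BJ)/def2-SVP in the gas phase; both reaction energies are differences between the separate, relaxed molecules of the two sides, product side less reactant side; 298.15 K, every species an ideal gas at 1 atm; the entropy term means minus the temperature times the entropy of the product side less that of the reactant side, so lost entropy shows as a plus. In electronic energy the reaction energy is -46.5 kcal/mol, in free energy -25.2 kcal/mol: this step's correction comes to +21.3 kcal/mol. Two molecules end as one, so free motion has turned into vibration: the entropy term alone comes to +19.5 kcal/mol; zero-point energy and thermal enthalpy make up the other +1.8 kcal/mol of the correction. Across all classes, over 30,148 computed steps in which two molecules become one (none larger than 28 non-hydrogen atoms), the median correction is +18.1 kcal/mol, four in five from +16.0 kcal/mol to +19.8 kcal/mol; so the rule by the count of molecules reads, for a step of no known class: its electronic reaction energy plus 18.1 kcal/mol, with 2.1 kcal/mol as the margin. The margin is too narrow for some kinds of joining, though, whose correction is only about 15 kcal/mol. Taken by itself, this class has 182 counted steps with a median correction of +17.7 kcal/mol, and +15.7 kcal/mol to +19.3 kcal/mol holds four in five; this step lies over that range. To estimate the reaction energy in free energy of a further step of this class, add 17.7 kcal/mol to its electronic reaction energy and allow a margin of 2.0 kcal/mol, which is that range's greatest distance from the median and holds at least four in five of the counted corrections; such a margin covers the correction alone and says nothing of how accurate either reaction energy is. Worked on this step, the rule by the count of molecules gives -28.4 kcal/mol; the calculation has -25.2 kcal/mol; the two lie 3.2 kcal/mol apart, outside the count's margin of 2.1 kcal/mol. The class's rule, worked likewise: -46.5 kcal/mol plus 17.7 kcal/mol gives -28.8 kcal/mol, and that lies 3.6 kcal/mol from the computed -25.2 kcal/mol, outside the class's margin of 2.0 kcal/mol; of the two the rule by the count of molecules lands nearer.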